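`C=CC[N:5]=[N+:8]=[N-:6].COC(=O)OC[C:2]#[CH:1]>>C=CC[n:5]1[n:8][n:6][cH:1][c:2]1COC(=O)OC`

`COC[N:5]=[N+:8]=[N-:6].COC(=O)OC[C:2]#[CH:1]>>COC[n:5]1[n:8][n:6][cH:1][c:2]1COC(=O)OC`

Each of the two reactions drawn here, read from left to right, is a 1,3-dipolar cycloaddition of an azide to an alkyne.

In both the allyl member and the methoxymethyl member the alkyne is one and the same molecule: a terminal alkyne whose end carbon C1 bears hydrogen and whose inner carbon C2 bears a methylene group, joined through oxygen to a methyl carbonate. The other reactant in each is an organic azide, a chain of three nitrogens in which N5 carries the substituent, N8 in the middle is drawn with a formal positive charge, and N6 at the end is drawn with a formal negative charge. In both reactions two bonds form, N5-C2 and N6-C1, and no bond breaks. The one group that is changed sits on N5, an atom of a new bond: an allyl group in the allyl member, a methoxymethyl group in the methoxymethyl member. Each is attached to N5 through a methylene carbon; beyond that carbon, the allyl member has a carbon-carbon double bond and the methoxymethyl member an ether oxygen bearing a methyl group. Each product is a triazole, a ring of five atoms, N5, N8, N6, C1 and C2, with the changed group on N5 and the carbonate side chain on the neighbouring C2.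

A barrier means, for both members, the height above the separated molecules; at 1.0 kcal/mol or less a gap counts as too close to call; the geometries come from the gas phase for both media; all barriers here are electronic energies from one level, B3LYP-D3(BJ)/def2-SVP.

For the allyl member the barrier in the gas phase is 8.3 kcal/mol, for the methoxymethyl member it is 10.5 kcal/mol; the gap is 2.2 kcal/mol, and the lower barrier is the allyl member's.

In a conductor-like polarizable continuum model of toluene the calculation gives 10.1 kcal/mol for the allyl member and 11.9 kcal/mol for the methoxymethyl member; the gap is 1.8 kcal/mol, and the lower barrier is the allyl member's.

The change from the gas phase to the conductor-like model of toluene moves the allyl member's barrier by +1.8 kcal/mol and the methoxymethyl member's by +1.4 kcal/mol: the gap (the methoxymethyl member's barrier less the allyl member's) goes from +2.2 kcal/mol to +1.8 kcal/mol and so moves by 0.4 kcal/mol.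

With 510 pairs of 385 reactions of this class counted, the same change of medium moves a barrier by 1.1 kcal/mol in the median and a pair's gap by 0.2 kcal/mol, sizes without sign; eight of ten gaps move by 0.5 kcal/mol or less; of the 267 pairs whose gap is called in the gas phase, the order in the conductor-like model of toluene is the same in 241, the reverse in none and too close to call in 26; this pair is among those counted.

Where a further pair of the class comes in, the gap in the conductor-like model of toluene is estimated as the gap in the gas phase, plus or minus 0.5 kcal/mol in eight cases of ten; the barriers themselves move at least twice as far: 1.1 kcal/mol in the median against 0.2 kcal/mol; these numbers are on the change of medium alone, not on how true the continuum model is.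

This pair's own move of the gap, 0.4 kcal/mol, lies within the 0.5 kcal/mol that covers eight cases of ten; and the order stands: the lower barrier is the allyl member's in the gas phase and in the conductor-like model of toluene.

How often such an estimate holds was counted on some computed cases of the class; for further cases it may hold less often.

With the geometries unchanged, a better level, ωB97M-V/def2-TZVP, gives gas-phase barriers of 16.2 kcal/mol for the allyl member and 16.5 kcal/mol for the methoxymethyl member. By those values the two barriers are too close to rank. In toluene, by the same solvent shifts as above, they become 18.0 kcal/mol for the allyl member and 17.9 kcal/mol for the methoxymethyl member, so there the two barriers are too close to rank.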